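What is the barrier of the step `C[SiH:6](C)[C:4](c1ncco1)=[O:9]>>C[SiH:6](C)[O:9][C:4]c1ncco1`, how does it stand among the steps of its class, and what does that give for a next step of the class? The step drawn here, read from left to right, is a 1,2-shift of silicon from carbon to oxygen in an acylsilane. Si6 bears two methyl groups and a hydrogen, and its remaining bond runs to C4. C4 is the carbonyl carbon of the reactant: besides Si6 it bears O9, through a double bond, and an oxazole ring, attached through the ring carbon that lies between the ring oxygen and the ring nitrogen. O9 has C4 as its sole neighbour. The step changes the bonds among these three atoms: Si6-O9 forms, Si6-C4 breaks, and C4-O9 drops to a single bond. In the product, O9 is a bridging oxygen between Si6 and C4. C4 now has two neighbours, O9 and the oxazole ring carbon, and carries no hydrogen: as drawn, it is a neutral carbene carbon. Both barriers are electronic energies in the gas phase, counted from the reactant at its lowest located minimum, on geometries from B3LYP-D3(BJ)/def2-SVP. This step's barrier is 37.4 kcal/mol at B3LYP/def2-SVP and 38.7 kcal/mol at B3LYP-D3(BJ)/def2-SVP: it moves by +1.3 kcal/mol. Its class, 87 steps computed alike, has a median of +1.4 kcal/mol for that change, with eight of ten from +0.6 kcal/mol to +2.0 kcal/mol: this step lies inside that span. To estimate the barrier at B3LYP-D3(BJ)/def2-SVP of a next step computed alike, take its barrier at B3LYP/def2-SVP, add the median of the class and keep 0.8 kcal/mol as allowance; eight of ten or more of the counted steps lay inside. This step's own barriers, 37.4 kcal/mol at B3LYP/def2-SVP and 38.7 kcal/mol at B3LYP-D3(BJ)/def2-SVP, differ by 1.3 kcal/mol; once the median is added the distance is 0.1 kcal/mol (the sum: 38.8 kcal/mol): within the allowance. The 87 steps counted do not include this step.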